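`[CH:6]#[N+:1][NH-:3].CC(C)C[C:5]#[CH:7]>>CC(C)C[c:5]1[cH:6][n:1][nH:3][cH:7]1`

`[CH:6]#[N+:1][NH-:3].Fc1cc(F)cc([C:5]#[CH:7])c1>>Fc1cc(F)cc(-[c:5]2[cH:6][n:1][nH:3][cH:7]2)c1`

As drawn, from left to right, either reaction is a 1,3-dipolar cycloaddition of a nitrile imine to an alkyne.

In both reactions the partner of the alkyne is the same nitrile imine, a three-atom chain in which C6 carries one hydrogen and a triple bond to N1, N1 bears a formal positive charge, and N3 carries one hydrogen and a formal negative charge. The alkyne is terminal in both: C7 carries a hydrogen, and C5 carries the group that differs. Two bonds form, C6-C5 and N3-C7, and no bond breaks as drawn. The triple bonds C6-N1 and C5-C7 each drop to a double bond in the ring of the product. In the isobutyl member C5 is bonded to the methylene end of the group, whose next carbon carries two methyl groups. In the 3,5-difluorophenyl member C5 is bonded directly to a benzene ring, with a fluorine on each of the two meta positions relative to that bond. This group is the one change between the members, and it sits on C5, an atom that gains a bond, the new C6-C5 bond. Each product is a pyrazole, a ring of five atoms in the sequence C5, C6, N1, N3, C7, with the hydrogen kept on N3 and the group on C5.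

The barriers are given at B3LYP-D3(BJ)/def2-SVP, in the gas phase, all of them; at 1.0 kcal/mol or less a gap counts as too close to call; no structure is optimised anew for the other kind of energy: geometries and harmonic frequencies are those of B3LYP-D3(BJ)/def2-SVP; the two barriers have the same kind of zero: the separated molecules; a zero-point-corrected energy holds the electronic energy and the zero-point energy of the harmonic vibrations.

For the isobutyl member the barrier in electronic energy is 7.8 kcal/mol, for the 3,5-difluorophenyl member it is 6.5 kcal/mol, a gap of 1.3 kcal/mol with the 3,5-difluorophenyl member as the lower.

In the zero-point-corrected energy the barrier is 8.8 kcal/mol for the isobutyl member and 7.4 kcal/mol for the 3,5-difluorophenyl member; the 3,5-difluorophenyl member's is the lower by 1.4 kcal/mol.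

Between electronic energy and the zero-point-corrected energy the two barriers move by +1.0 kcal/mol (the isobutyl member) and +0.9 kcal/mol (the 3,5-difluorophenyl member); the gap between the two, counted as the 3,5-difluorophenyl member's barrier less the isobutyl member's, changes from -1.3 kcal/mol to -1.4 kcal/mol, by 0.1 kcal/mol.

Taking the counted pairs of the class together, 83 pairs of 97 reactions, 0.8 kcal/mol is the median size of a barrier's move and 0.1 kcal/mol that of a gap's; eight of ten gaps move by 0.2 kcal/mol or less; where the gap is called in electronic energy, in 36 pairs, the order holds in the zero-point-corrected energy in 36, turns in none and is too close to call in none; this pair is one of those counted.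

As for a further pair of this class, the estimate of the gap in the zero-point-corrected energy is the gap in electronic energy, to within 0.2 kcal/mol in eight cases of ten; the barriers themselves move at least twice as far: 0.8 kcal/mol in the median against 0.1 kcal/mol; the 0.2 kcal/mol comes from the spread of the gaps' moves and says nothing of the error of the harmonic treatment.

Here the gap moves by 0.1 kcal/mol, which is within the allowance of 0.2 kcal/mol; the 3,5-difluorophenyl member has the lower barrier in electronic energy and in the zero-point-corrected energy alike: the order holds.

How often such an estimate holds was counted on some computed cases of the class; for further cases it may hold less often.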